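`C[c:2]1o[c:7](C)[cH:9][cH:6]1.FC(F)[CH:8]=[O:1]`

Ring first: six atoms make up the ring where the bonds change, namely C2, C6, C9, C7, O1 and C8, and the reaction as drawn is `C[c:2]1o[c:7](C)[cH:9][cH:6]1.FC(F)[CH:8]=[O:1]>>C[C@:2]12O[C@:7](C)([CH:9]=[CH:6]1)[O:1][C@H:8]2C(F)F`. The step drawn here, read from left to right, is a hetero-Diels-Alder reaction of a diene with a heterodienophile. Reading the drawing: the diene `C[c:2]1[cH:6][cH:9][c:7](C)o1` is a five-membered ring closed by an oxygen, with a methyl group on C2 and another on C7, and C6 and C9 each carry a hydrogen. The partner `[O:1]=[CH:8]C(F)F` is an aldehyde whose C8 holds the difluoromethyl group and is double-bonded to O1. Two new bonds have to form, C2-C8 and C7-O1, so the two molecules join across C2 and C7 of the ring and a bridged bicycle results. C6-C9 rises to a double bond. C2-C6 and C9-C7 drop to single bonds, and so does C8-O1. The saddle point on this path is exo, with difluoromethyl as the reference group.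

Open points for later me: how high is this saddle point above the start? Does that number stay put when the same geometries get a different energy method? What does a continuum solvent do to it? And where does the step end?

Convention to fix before any number: the level is ωB97M-V/def2-TZVP//B3LYP-D3(BJ)/def2-SVP in the gas phase, the energies are given in electronic energy and a barrier is counted from the separated molecules, unless something else is named. As the anchor, the calculation gives a barrier that comes to 15.5 kcal/mol above the separated molecules, in electronic energy at ωB97M-V/def2-TZVP//B3LYP-D3(BJ)/def2-SVP in the gas phase.

Now the same saddle point under other methods, geometries untouched. Side by side, on the geometries optimised at B3LYP-D3(BJ)/def2-SVP, the saddle point's and those of the minima on both sides, the barrier in electronic energy above the separated molecules in the gas phase comes to 13.1 kcal/mol at B3LYP-D3(BJ)/def2-SVP, 20.0 kcal/mol at B3LYP/6-31G(d), 12.5 kcal/mol at B3LYP-D3(BJ)/6-31G(d), 17.8 kcal/mol at B3LYP-D3(BJ)/def2-TZVP and 15.5 kcal/mol at ωB97M-V/def2-TZVP. Each variant can also be set against the method that produced the geometries, one swap at a time. For the first swap, in electronic energy in the gas phase, the change from B3LYP-D3(BJ)/def2-SVP to B3LYP/6-31G(d)//B3LYP-D3(BJ)/def2-SVP raises the barrier, counted from the separated molecules, by 6.9 kcal/mol. For the second, in electronic energy in the gas phase, the change from B3LYP-D3(BJ)/def2-SVP to B3LYP-D3(BJ)/6-31G(d)//B3LYP-D3(BJ)/def2-SVP moves the barrier, counted from the separated molecules, by 0.6 kcal/mol: the two values count as about the same. For the third, in electronic energy in the gas phase, the change from B3LYP-D3(BJ)/def2-SVP to B3LYP-D3(BJ)/def2-TZVP//B3LYP-D3(BJ)/def2-SVP raises the barrier, counted from the separated molecules, by 4.7 kcal/mol.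

The medium comes last, with two solvents, each in two continuum models. For the first solvent, the barrier, counted from the separated molecules, falls by 1.1 kcal/mol on the way from the gas phase into a conductor-like polarizable continuum model of acetonitrile, at B3LYP-D3(BJ)/def2-SVP, in electronic energy. Switching models, the barrier, counted from the separated molecules, moves by 0.6 kcal/mol on the way from the gas phase into the SMD (solvation model based on density) continuum model of acetonitrile, at B3LYP-D3(BJ)/def2-SVP, in electronic energy: the two values count as about the same. For the second solvent, the barrier, counted from the separated molecules, moves by 0.6 kcal/mol on the way from the gas phase into a conductor-like polarizable continuum model of toluene, at B3LYP-D3(BJ)/def2-SVP, in electronic energy: the two values count as about the same. In its other model, the barrier, counted from the separated molecules, moves by 0.2 kcal/mol on the way from the gas phase into the SMD (solvation model based on density) continuum model of toluene, at B3LYP-D3(BJ)/def2-SVP, in electronic energy: the two values count as about the same.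

That leaves the end of the path. The step has a reaction energy that comes to -3.3 kcal/mol between the minima at the two ends of the path, in electronic energy at ωB97M-V/def2-TZVP//B3LYP-D3(BJ)/def2-SVP in the gas phase. The same path shows a reaction energy that comes to 4.0 kcal/mol between the minima at the two ends of the path, in electronic energy at B3LYP-D3(BJ)/def2-SVP in the gas phase.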